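`N/[C:3]([C:4](O)=[O:8])=[CH:5]\O`

The ring of atoms in which the bonds change has four members at the saddle point: C3, C4, O8 and C5. Drawn with its labels, the reaction is `N/[C:3]([C:4](O)=[O:8])=[CH:5]\O>>N[C:3]1=[C:4](O)[O:8][CH:5]1O`. What changes in this step is this: a carbon-oxygen bond forms, a carbon-carbon single bond becomes a double bond, a carbon-carbon double bond becomes a single bond and a carbon-oxygen double bond becomes a single bond; the class of this step holds steps that start from one molecule, taken from a public data set and computed anew, that share one pattern of such changes with it. The class takes in which changing bonds share an atom and leaves out all else in a structure; in size the members go up to 8 non-hydrogen atoms.

What is the starting molecule? It is an acrylic acid that carries two further groups. C4 is the acid carbon: it holds a double bond to O8, a hydroxyl group and a single bond to C3. C3 bears the amino group and is joined by a double bond to C5. C5 bears a hydroxyl group and one hydrogen, and as drawn this hydroxyl group stands on the same side of the C3-C5 double bond as the amino group.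

How do O8 and C5 relate in the reactant? They share no bond, and a path of three bonds links them, through C4 and C3.

Which bonds change? C5-O8 is the new bond. C3-C5 drops to a single bond, C4-C3 rises to a double bond, and C4-O8 drops to a single bond.

What is new in the product? It holds a four-membered ring with O8 as its one oxygen atom, linking C4 and C5. C5 now bears its hydroxyl group and hydrogen on a saturated carbon, and the amino group and the remaining hydroxyl group stand on the two ends of the new double bond.

Measured from the minimum at the reactant end of the path, the two barriers share one level, B3LYP-D3(BJ)/def2-SVP in the gas phase, which also gave geometries and harmonic frequencies; in this class one molecule passes through the saddle point. No vibration is ever at rest; what all of them keep at absolute zero is the zero-point energy, and its change enters the barrier.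

This step's barrier is 55.2 kcal/mol in electronic energy and 53.9 kcal/mol with zero-point energy: a correction of -1.3 kcal/mol. Over 108 counted steps of the class: a median correction of -0.9 kcal/mol, -1.6 kcal/mol to -0.3 kcal/mol for four in five; this step's correction lies inside that range.

With 0.9 kcal/mol taken off, the electronic barrier met the barrier with zero-point energy within 0.7 kcal/mol in at least four of five counted steps; the same serves for a further step of the class. The rule's answer for this step is 54.3 kcal/mol, the calculated barrier 53.9 kcal/mol; they part by 0.4 kcal/mol: inside the margin.

How often such an estimate holds was counted on some computed cases of the class; for further cases it may hold less often.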